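`C[C:2]([CH:9]=[CH2:8])=[CH2:7].Fc1c(F)c(F)c(C[CH:4]=[O:6])c(F)c1F`

C8-C4 and C7-O6 are the two bonds I have to make, and the reaction as drawn is `C[C:2]([CH:9]=[CH2:8])=[CH2:7].Fc1c(F)c(F)c(C[CH:4]=[O:6])c(F)c1F>>C[C:2]1=[CH:9][CH2:8][C@H:4](Cc2c(F)c(F)c(F)c(F)c2F)[O:6][CH2:7]1`. Now the bonds already there. C2-C7 drops to a single bond. C8-C9 drops to a single bond. C4-O6 drops to a single bond. C9-C2 rises to a double bond. C2 carries the methyl group. C4 is the aldehyde carbon, tied through a methylene group to the ring with five fluorines. I read the new ring off the product: C2, C9, C8, C4, O6, C7, six atoms as drawn. The step drawn here, read from left to right, is a hetero-Diels-Alder reaction of a diene with a heterodienophile.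

I pin down the geometries next. The saddle point and the minima on both sides were optimised at B3LYP-D3(BJ)/def2-SVP. At the saddle point the reacting atoms form a ring of six atoms, and the shape is exo. Two questions are open. How high is the barrier at each level I have? What is the reaction energy at each?

What follows is electronic energy at B3LYP-D3(BJ)/def2-SVP in the gas phase, with each barrier counted from the separated molecules, wherever nothing else is named. I start where the geometries were found, and the calculation gives a barrier of 21.9 kcal/mol at B3LYP-D3(BJ)/def2-SVP in the gas phase, in electronic energy, above the separated molecules. For the step as a whole I write down a -29.4 kcal/mol reaction energy at B3LYP-D3(BJ)/def2-SVP in the gas phase, in electronic energy, between the separate, relaxed molecules of the two sides.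

Now I keep those geometries and take single points, one level at a time. I begin with the other basis set, B3LYP-D3(BJ)/6-31G(d). My note for the barrier there is a barrier of 20.8 kcal/mol at B3LYP-D3(BJ)/6-31G(d)//B3LYP-D3(BJ)/def2-SVP in the gas phase, in electronic energy, above the separated molecules. Now the shift: going from B3LYP-D3(BJ)/def2-SVP to B3LYP-D3(BJ)/6-31G(d)//B3LYP-D3(BJ)/def2-SVP, in electronic energy in the gas phase, lowers the barrier, counted from the separated molecules, by 1.1 kcal/mol. The step as a whole comes out with a -29.4 kcal/mol reaction energy at B3LYP-D3(BJ)/6-31G(d)//B3LYP-D3(BJ)/def2-SVP in the gas phase, in electronic energy, between the separate, relaxed molecules of the two sides.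

One level remains, PBE0-D3(BJ)/def2-TZVP. I write down a barrier of 22.5 kcal/mol at PBE0-D3(BJ)/def2-TZVP//B3LYP-D3(BJ)/def2-SVP in the gas phase, in electronic energy, above the separated molecules. Against the starting level, going from B3LYP-D3(BJ)/def2-SVP to PBE0-D3(BJ)/def2-TZVP//B3LYP-D3(BJ)/def2-SVP, in electronic energy in the gas phase, moves the barrier, counted from the separated molecules, by 0.6 kcal/mol: the two values count as about the same. My last entry for the step is a -32.9 kcal/mol reaction energy at PBE0-D3(BJ)/def2-TZVP//B3LYP-D3(BJ)/def2-SVP in the gas phase, in electronic energy, between the separate, relaxed molecules of the two sides.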